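In `COc1ccc(C[CH2:1][C:9](=O)[CH:4]=[N+:5]=[N-:6])cc1` the carbonyl carbon C9 is bonded to two other carbons: the methylene carbon C1 and the diazo carbon C4. C9 bears a double-bonded oxygen and no hydrogen. C4 bears one hydrogen and the diazo nitrogens, with the formal positive charge on N5 and the formal negative charge on the terminal atom N6. C1 bears two hydrogens and is joined to another methylene group, which links it to a benzene ring with a methoxy group para to the chain. The reaction as drawn is `COc1ccc(C[CH2:1][C:9](=O)[CH:4]=[N+:5]=[N-:6])cc1>>COc1ccc(C[CH2:1][CH:4]=[C:9]=O)cc1.[N:5]#[N:6]`. The step drawn here, read from left to right, is a Wolff rearrangement.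

Two bonds break and one forms. C1-C9 breaks and C1-C4 forms as a new bond, so C1 passes from the carbonyl carbon to the neighbouring carbon and keeps its two hydrogens and the rest of the chain. C4-N5 breaks, and N5 and N6 leave as `[N:5]#[N:6]`, in which N5-N6 is drawn as a triple bond where the reactant has a double bond. C9-C4, drawn single in the reactant, rises to a double bond. In the product `COc1ccc(C[CH2:1][CH:4]=[C:9]=O)cc1`, C4 bears C1, its one hydrogen and a double bond to C9, while C9 bears only C4 and the oxygen, with a double bond to each. Neither product carries a formal charge. The benzene ring, its methoxy group and the methylene group on C1 are drawn alike on both sides.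

Gas phase, electronic energies, barriers from the reactant at its lowest located minimum; the geometries come from B3LYP-D3(BJ)/def2-SVP. This step's barrier is 44.5 kcal/mol at B3LYP/def2-SVP and 44.1 kcal/mol at B3LYP-D3(BJ)/def2-SVP: it moves by -0.4 kcal/mol. For that change the class's median is 0.0 kcal/mol over 103 steps computed alike; eight of ten lie between -0.7 kcal/mol and +0.7 kcal/mol; this step lies inside that span. A small median move, 0.0 kcal/mol: what counts on a next step of this class computed alike is the allowance, 0.7 kcal/mol around the barrier at B3LYP/def2-SVP with the median added: it held in eight of ten or more of these steps. This step's own sum, 44.5 kcal/mol, misses its barrier at B3LYP-D3(BJ)/def2-SVP by 0.4 kcal/mol: within the allowance; taken as it is, the barrier at B3LYP/def2-SVP misses that at B3LYP-D3(BJ)/def2-SVP by 0.4 kcal/mol; this step is one of the 103 steps counted. B3LYP-D3(BJ)/def2-SVP puts this step's barrier too high: on the same geometries ωB97M-V/def2-TZVP gives 34.2 kcal/mol.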